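Which groups sit on or next to the reacting atoms in `[CH2:7]=[N+:4]=[N-:2].COC[CH:5]=[CH2:9]>>COC[C@H:5]1[N:2]=[N:4][CH2:7][CH2:9]1`? The step drawn here, read from left to right, is a 1,3-dipolar cycloaddition of a diazo compound to an alkene.

Diazomethane carries no substituent. C7 bears two hydrogens and is double-bonded to N4, which has the formal positive charge. N4 is double-bonded in turn to N2, the end atom, which has the formal negative charge. In the alkene, allyl methyl ether, C9 is a methylene end with two hydrogens, and C5 bears one hydrogen and a methoxymethyl group. The ether oxygen is bonded to neither alkene carbon: a methylene carbon stands between it and C5, and a methyl group stands on its far side.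

Which atoms of the two molecules are joined? Two bonds form. C7-C9 links the carbon of diazomethane to the methylene end of the alkene. N2-C5 links the end nitrogen to the alkene carbon that bears the methoxymethyl group.

Which of the existing bonds change as drawn? C7-N4 drops to a single bond, and C9-C5 drops to a single bond. Between N4 and N2, a double bond is drawn on both sides of the arrow.

What is new in the product? A ring now runs through C5, N2, N4, C7 and C9, with the nitrogen pair as its only double bond, and the formal charges are gone. C5 has become a stereocentre, drawn in one configuration, bearing N2, C9, its hydrogen and the methoxymethyl group.

On geometries from B3LYP-D3(BJ)/def2-SVP throughout: electronic energies in the gas phase, with barriers from the separated molecules. This step's barrier reads 18.0 kcal/mol at B3LYP/def2-SVP and 12.0 kcal/mol at B3LYP-D3(BJ)/def2-SVP, a move by -6.0 kcal/mol. The class's own record, 633 steps computed alike: a median move of -8.4 kcal/mol, eight of ten from -10.2 kcal/mol to -6.8 kcal/mol: this step lies over the upper end of that span. The barrier at B3LYP/def2-SVP with the class's median added came within 1.8 kcal/mol of the barrier at B3LYP-D3(BJ)/def2-SVP in eight of ten or more of these steps: allow for as much on a next step of the class. Held against this step: the sum, 9.6 kcal/mol, lies 2.4 kcal/mol from the barrier at B3LYP-D3(BJ)/def2-SVP, 12.0 kcal/mol: outside the allowance.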